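`CC(=O)[N-:8][N+:6](C)=[CH2:4].FC(F)(F)C[C:7]#[CH:9]>>CC(=O)[N:8]1[N:6](C)[CH2:4][C:7](CC(F)(F)F)=[CH:9]1`

`CC(=O)[N-:8][N+:6](C)=[CH2:4].COC(=O)OC[C:7]#[CH:9]>>COC(=O)OC[C:7]1=[CH:9][N:8](C(C)=O)[N:6](C)[CH2:4]1`

Read from left to right, both reactions drawn here are of one class: each is a 1,3-dipolar cycloaddition of an azomethine imine to an alkyne.

The single change between the two drawings is the group at the end of the alkyne's side chain: a trifluoromethyl group in the trifluoromethyl member, a methoxycarbonyloxy group in the methoxycarbonyloxy member. Both members start from the same azomethine imine, a neutral molecule with separated formal charges: C4 is a methylene carbon doubly bonded to N6, N6 bears a methyl group and the positive charge, and N8, bonded to N6, bears an acetyl group and the negative charge. The partner in each member is a terminal alkyne: C9 bears the hydrogen, C7 bears a methylene side chain, and a triple bond joins the two. In both members two bonds form, C4-C7 and N8-C9. C4-N6 drops to a single bond, and C7-C9 is a triple bond in the alkyne and a double bond in the product. The changed group stands on the side-chain methylene carbon, which is bonded to C7: it sits on no reacting atom but on a neighbour of one, two bonds from C7. Each product is a neutral five-membered ring of two adjacent nitrogens and three carbons. Around it run N8, N6, C4, C7 and C9; N8 keeps the acetyl group, N6 the methyl group, C7 the side chain and C9 its hydrogen.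

Gaps of 1.0 kcal/mol or less are left uncalled; the geometries come from the gas phase for both media; electronic energy and the level B3LYP-D3(BJ)/def2-SVP apply to every barrier here; for either member a barrier is the height above the separated molecules.

The trifluoromethyl member's barrier stands at 6.6 kcal/mol and the methoxycarbonyloxy member's at 3.5 kcal/mol in the gas phase: the two lie 3.1 kcal/mol apart, and the methoxycarbonyloxy member has the lower barrier.

In a conductor-like polarizable continuum model of acetonitrile the calculation gives 9.8 kcal/mol for the trifluoromethyl member and 7.0 kcal/mol for the methoxycarbonyloxy member: the methoxycarbonyloxy member has the lower barrier, by 2.8 kcal/mol.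

Between the gas phase and the conductor-like model of acetonitrile the two barriers move by +3.2 kcal/mol (the trifluoromethyl member) and +3.5 kcal/mol (the methoxycarbonyloxy member); the gap, the methoxycarbonyloxy member's barrier less the trifluoromethyl member's, goes from -3.1 kcal/mol to -2.8 kcal/mol: a move of 0.3 kcal/mol.

For the 150 pairs counted in this class, which 171 reactions make up, a gap moves by 0.6 kcal/mol in the median where a barrier moves by 3.3 kcal/mol (sizes alone), and by 1.2 kcal/mol or less in eight pairs of ten; where the gap is called in the gas phase, in 104 pairs, the order holds in the conductor-like model of acetonitrile in 83, turns in none and is too close to call in 21; the class's count takes in this pair too.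

When a further pair of the class is taken up, the gap in the gas phase carries over to the conductor-like model of acetonitrile as it is, within 1.2 kcal/mol in eight cases of ten; a single barrier is another matter: its median move, 3.3 kcal/mol, is at least twice the gap's, 0.6 kcal/mol; none of these numbers says how accurate the continuum model is.

Worked on this pair: a move of 0.3 kcal/mol, within the allowance of 1.2 kcal/mol; the methoxycarbonyloxy member has the lower barrier in the gas phase and in the conductor-like model of acetonitrile alike: the order holds.

How often such an estimate holds was counted on some computed cases of the class; for further cases it may hold less often.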